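Question: how high is the barrier of `CO[C:3](=[O:2])[N-:6][N+:7]#[C:5]c1ccc(Br)cc1>>CO[c:3]1[o:2][c:5](-c2ccc(Br)cc2)[n:7][n:6]1`, and what does that word mean for this step?

One bond has to be made, C5-O2, and none is drawn as broken. C3-O2 drops to a single bond and N6-C3 rises to a double bond. C5-N7, drawn triple on the left, stands as a ring bond on the right. On the left N6 carries the negative formal charge and N7 the positive one; on the right neither charge remains, and the methoxy group and the bromophenyl group keep their places on C3 and C5. As drawn, from left to right, this step is a ring closure of an N-acyl nitrile imine to a 1,3,4-oxadiazole. The ring closes through the carbonyl oxygen of the alkoxycarbonyl group on nitrogen, not through that group's alkoxy oxygen.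

Three things stay open. How high does the saddle point stand? How does its height shift from one kind of energy to the next? From which minimum does the count start?

For the numbers, the level is ωB97M-V/def2-TZVP//B3LYP-D3(BJ)/def2-SVP in the gas phase and the energies are given in electronic energy, unless something else is named; a barrier is counted from the reactant at its lowest located minimum. For the closure of C5-O2 the calculation finds a 9.6 kcal/mol barrier above the reactant at its lowest located minimum, in electronic energy at ωB97M-V/def2-TZVP//B3LYP-D3(BJ)/def2-SVP in the gas phase. That is the bare electronic figure, and the other kinds of energy come next in turn.

Zero-point energy enters with a 9.2 kcal/mol barrier above the reactant at its lowest located minimum, in electronic energy with zero-point energy at ωB97M-V/def2-TZVP//B3LYP-D3(BJ)/def2-SVP in the gas phase. Enthalpy brings an 8.5 kcal/mol barrier above the reactant at its lowest located minimum, in enthalpy at ωB97M-V/def2-TZVP//B3LYP-D3(BJ)/def2-SVP in the gas phase. For free energy with harmonic modes, the step shows a 10.3 kcal/mol barrier above the reactant at its lowest located minimum, in free energy (harmonic, 1 atm) at ωB97M-V/def2-TZVP//B3LYP-D3(BJ)/def2-SVP in the gas phase. Seen as a shift, the barrier, counted from the reactant at its lowest located minimum, moves by 0.7 kcal/mol, which counts as about the same, when free energy (harmonic, 1 atm) takes the place of electronic energy at B3LYP-D3(BJ)/def2-SVP in the gas phase. The low modes after Grimme lead to a 10.0 kcal/mol barrier above the reactant at its lowest located minimum, in free energy (low modes after Grimme, 1 atm) at ωB97M-V/def2-TZVP//B3LYP-D3(BJ)/def2-SVP in the gas phase.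

The standard state of a free energy for a dissolved species is the fixed reference concentration at which that species is taken to be present. With that reference the harmonic free energy shows a 10.3 kcal/mol barrier above the reactant at its lowest located minimum, in free energy (harmonic, 1 M) at ωB97M-V/def2-TZVP//B3LYP-D3(BJ)/def2-SVP in the gas phase. The low modes after Grimme, on that reference, give a 10.0 kcal/mol barrier above the reactant at its lowest located minimum, in free energy (low modes after Grimme, 1 M) at ωB97M-V/def2-TZVP//B3LYP-D3(BJ)/def2-SVP in the gas phase.

From where is the barrier counted? There is one reactant here, so no pair of partners and no complex enters the count. Each figure so far starts at the zero named at the outset. The path of this step also has a minimum at its reactant end, and that point is a starting point of its own. Counted from there, the step has a 7.0 kcal/mol barrier above the minimum at the reactant end of the path, in electronic energy at ωB97M-V/def2-TZVP//B3LYP-D3(BJ)/def2-SVP in the gas phase.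

Where does the step lead? The ring closure has a reaction energy of -33.9 kcal/mol between the minima at the two ends of the path, in electronic energy at ωB97M-V/def2-TZVP//B3LYP-D3(BJ)/def2-SVP in the gas phase. The calculation also shows a reaction energy of -24.8 kcal/mol between the minima at the two ends of the path, in electronic energy at B3LYP-D3(BJ)/def2-SVP in the gas phase.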